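`CS[C:4](=[S:9])[O:3][c:5]1ccc(-c2ccccc2Cl)cc1`

Let us draw what we have and look at who sits where. C4 is the hub: it carries a methylthio group, a double bond to S9 and a single bond to O3. O3 is bonded to C5, a carbon of a benzene ring. Across that six-membered ring, opposite C5, hangs a second benzene ring with a chlorine atom on the carbon beside the ring junction. S9 is bonded to C4 alone, and no bond joins it to C5.

Now the whole step goes up on the board: `CS[C:4](=[S:9])[O:3][c:5]1ccc(-c2ccccc2Cl)cc1>>CS[C:4]([S:9][c:5]1ccc(-c2ccccc2Cl)cc1)=[O:3]`.

Reading from left to right, C5-S9 forms and C5-O3 breaks. Within the unit of O3, C4 and S9, O3-C4 rises to a double bond and C4-S9 drops to a single bond. The methylthio group stays on C4, and the chlorine-bearing ring keeps its place on the aryl group. As drawn, from left to right, this step is a 1,3 shift of an aryl group from oxygen to sulfur in O-aryl thiono compounds.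

Three things are open for us. How high is the saddle point that separates these two structures? How far does that height move when we change the method and keep the geometries? And where does the step land once C5 sits on S9?

Before we write any energy on the board, we fix our terms: unless something else is named, barriers are counted from the reactant at its lowest located minimum and given in electronic energy, in the gas phase, at ωB97M-V/def2-TZVP//B3LYP-D3(BJ)/def2-SVP. For the passage of the aryl group from O3 to S9, the calculation gives a 41.5 kcal/mol barrier in electronic energy above the reactant at its lowest located minimum at ωB97M-V/def2-TZVP//B3LYP-D3(BJ)/def2-SVP in the gas phase.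

How much of that figure belongs to the method? Level after level on the same structures (the saddle point and the minima on both sides, from B3LYP-D3(BJ)/def2-SVP), the barrier in electronic energy above the reactant at its lowest located minimum in the gas phase reads 40.1 kcal/mol at B3LYP-D3(BJ)/def2-SVP, 43.4 kcal/mol at M06-2X/6-311+G(d,p), 40.9 kcal/mol at PBE0-D3(BJ)/def2-SVP, 41.7 kcal/mol at ωB97X-D/6-311+G(d,p) and 41.5 kcal/mol at ωB97M-V/def2-TZVP.

We take the methods on the board one at a time. With B3LYP-D3(BJ)/def2-SVP as the reference, M06-2X/6-311+G(d,p)//B3LYP-D3(BJ)/def2-SVP gives a barrier, counted from the reactant at its lowest located minimum, that is 3.3 kcal/mol higher, in electronic energy in the gas phase. Next on the board, with B3LYP-D3(BJ)/def2-SVP as the reference, PBE0-D3(BJ)/def2-SVP//B3LYP-D3(BJ)/def2-SVP moves the barrier, counted from the reactant at its lowest located minimum, by no more than 0.8 kcal/mol, in electronic energy in the gas phase: the two values count as about the same. And on the third line, with B3LYP-D3(BJ)/def2-SVP as the reference, ωB97X-D/6-311+G(d,p)//B3LYP-D3(BJ)/def2-SVP gives a barrier, counted from the reactant at its lowest located minimum, that is 1.6 kcal/mol higher, in electronic energy in the gas phase.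

That leaves the landing place. The path closes with a reaction energy that comes to -14.9 kcal/mol in electronic energy between the minima at the two ends of the path at ωB97M-V/def2-TZVP//B3LYP-D3(BJ)/def2-SVP in the gas phase. The same path carries a reaction energy that comes to -13.4 kcal/mol in electronic energy between the minima at the two ends of the path at B3LYP-D3(BJ)/def2-SVP in the gas phase.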